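The forecaster thought the four-membered ring should open with ease: `COc1ccc([C:7]2=[CH:5][C:4](=O)[C@H:9]2C#N)cc1>>COc1ccc(/[C:7]([CH:5]=[C:4]=O)=[CH:9]\C#N)cc1`.

As drawn, from left to right, this step is an electrocyclic ring opening of a cyclobutenone to a vinylketene.

What has to be known first is what the drawing itself fixes. In the ring, C4 carries the carbonyl oxygen and C9 carries the cyano group and a hydrogen. C7 bears the ring with the methoxy group, and C5 lies between C4 and C7. C4-C9 breaks and no bond forms. C4-C5 rises to a double bond, C7-C9 rises to a double bond, and C5-C7 drops to a single bond. Three things stay open: the stretch of C4-C9 at the saddle point, the height of the climb, and where the saddle point stands along the path.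

The forecaster reasoned that the aryl group on C7 would come into conjugation with the new C7-C9 double bond. The cyano group on C9 should join that conjugation, and the product should be strongly stabilised. Part of that gain should already be felt at the transition state. The cyano group was thought to ease the rotation at C9, and the polarised carbonyl at C4 should lower the cost of stretching the adjacent bond. The forecaster concluded that all this should ease the barrier, and that the transition state should stand midway along the path with C4-C9 stretched.

How far must the ring bond stretch? The path takes it from C4-C9 measuring 1.60 Å at the reactant end of the path to C4-C9 measuring 2.13 Å at the transition state. The forecast of 2.12 Å for C4-C9 came out 0.01 Å too short, which counts as a hit.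

What sort of point is this, and is there anything else between the two ends? The optimised structure there has a single imaginary frequency of 484i cm-1, and the path has a single stage.

Next comes the question of cost, which needs its terms stated. What follows is free energy (low modes after Grimme, 1 atm) at ωB97M-V/def2-TZVP on geometries from B3LYP-D3(BJ)/def2-SVP in the gas phase wherever nothing else is named, with each barrier counted from the minimum at the reactant end of the path. The calculation puts the climb at a barrier of 19.8 kcal/mol in free energy (low modes after Grimme, 1 atm) above the minimum at the reactant end of the path at ωB97M-V/def2-TZVP//B3LYP-D3(BJ)/def2-SVP in the gas phase. The blind forecast of 23.0 kcal/mol for the barrier in free energy (low modes after Grimme, 1 atm) above the minimum at the reactant end of the path at ωB97M-V/def2-TZVP//B3LYP-D3(BJ)/def2-SVP in the gas phase came out 3.2 kcal/mol too high.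

And what of the far end of the path? The open-chain product comes with a reaction energy of -2.2 kcal/mol in free energy (low modes after Grimme, 1 atm) between the minima at the two ends of the path at ωB97M-V/def2-TZVP//B3LYP-D3(BJ)/def2-SVP in the gas phase.

That leaves the saddle point itself, and what can be asked of its electrons. The bond orders are of Wiberg's kind, in the IAO basis and the charges are IAO charges, at B3LYP-D3(BJ)/def2-SVP. Does charge shift between the two ends of the breaking bond? For C4 the comparison sets a charge of 0.38 e on C4 at the reactant end of the path beside a charge of 0.42 e on C4 at the transition state. For C9 it sets a charge of -0.21 e on C9 at the reactant end of the path beside a charge of -0.31 e on C9 at the transition state.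

How far have the bonds come at this point? The breaking bond shows a C4-C9 bond order of 0.38, and C4-C9 stands at 59% of its change in bond order. The remaining three bonds of the ring show a C4-C5 bond order of 1.33, a C7-C9 bond order of 1.19 and a C5-C7 bond order of 1.38.

As to the position of the saddle point along the path, the blind forecast that the transition state would be central holds: the transition state is central.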